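I start with the frontier orbitals, and for that I have to name the molecules: partner A is `[N-:5]=[N+:3]=[N:7]c1ccc(F)cc1`, which bears N3, N5 and N7, and partner B is `[CH:1]#[C:6]c1ncco1`, which bears C1 and C6. For partner A I note the HOMO of partner A at -6.4 eV at B3LYP-D3(BJ)/def2-SVP and the LUMO of partner A at -1.2 eV at B3LYP-D3(BJ)/def2-SVP. Partner B has the HOMO of partner B at -6.8 eV at B3LYP-D3(BJ)/def2-SVP and the LUMO of partner B at -1.3 eV at B3LYP-D3(BJ)/def2-SVP. Which filled orbital lies closer to the other molecule's empty one? The gap from the HOMO of partner A to the LUMO of partner B at B3LYP-D3(BJ)/def2-SVP, 5.0 eV, is smaller than the gap from the HOMO of partner B to the LUMO of partner A at B3LYP-D3(BJ)/def2-SVP, 5.6 eV.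

Now I write out the step: `Fc1ccc([N:7]=[N+:3]=[N-:5])cc1.c1coc([C:6]#[CH:1])n1>>Fc1ccc(-[n:7]2[n:3][n:5][c:6](-c3ncco3)[cH:1]2)cc1`. As drawn, from left to right, this step is a 1,3-dipolar cycloaddition of an azide to an alkyne.

I read the structures. N7 is the azide nitrogen on the fluorinated benzene ring. N3 is the centre of the chain and carries the formal plus charge. N5 is the free end and carries the formal minus charge. C6 bears the ring with oxygen and nitrogen in it, and C1 is the terminal carbon with its hydrogen. Two bonds form: N7-C1 and N5-C6. The product ring has five atoms, N7, N3, N5, C6 and C1.

So I have my questions. How long are the new bonds at the saddle point? Does one form ahead of the other? How much of the change has happened there?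

I take the lengths. The optimised structure has 2.16 Å for N7-C1 and 2.24 Å for N5-C6 at the transition state. The same two bonds end with N7-C1 at 1.36 Å at the product end of the path and N5-C6 at 1.37 Å.

Next I want bond orders. The bond orders are of Wiberg's kind, in the IAO basis and the charges are IAO charges, at B3LYP-D3(BJ)/def2-SVP. I read an N7-C1 bond order of 0.29 at the transition state and an N5-C6 bond order of 0.27. On average the two forming bonds stand at 22% of their change in bond order. I commit to that, and the saddle point is early. On the sequence, at the transition state, N7-C1 and N5-C6 are about equally far along. Over the whole path, along the path N7-C1 and N5-C6 change together, and along the path the bonds change in one stage.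

What about the bonds already in place? I note an N7-N3 bond order of 1.42 at the transition state, an N3-N5 bond order of 2.16 and a C1-C6 bond order of 2.46.

Now I turn to energies. The setting, unless another is named: electronic energy, ωB97M-V/def2-TZVP//B3LYP-D3(BJ)/def2-SVP, the gas phase, with a barrier measured from the complex of the two partners. What does it cost to bend each partner into shape? The electronic distortion energy of partner A at B3LYP-D3(BJ)/def2-SVP in the gas phase, 16.7 kcal/mol, is larger than that of partner B, 9.2 kcal/mol. What do the bent partners get back from each other? I find an electronic interaction energy of -11.7 kcal/mol between the two distorted partners at the transition state at B3LYP-D3(BJ)/def2-SVP in the gas phase.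

How high is the climb? The calculation gives a barrier of 24.2 kcal/mol at ωB97M-V/def2-TZVP//B3LYP-D3(BJ)/def2-SVP in the gas phase, in electronic energy, above the complex of the two partners.

Where does the step end? I close with a -70.8 kcal/mol reaction energy at ωB97M-V/def2-TZVP//B3LYP-D3(BJ)/def2-SVP in the gas phase, in electronic energy, between the minima at the two ends of the path.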